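A: Can you walk me through this step, `[c:3]1c(c(C(C)C)cc2c1[C@@]13[C@H]([C@](CCC3)(CO[C@H]1OC)C)CC2)OC[CH:8]=[CH2:5]>>c12CC[C@@H]3[C@]4(CCC[C@]3(C)CO[C@H]4OC)c1[c:3]1[C@@H:8](COc1c(C(C)C)c2)[CH2:5]`, and tell me how high its barrier is?

B: Gladly. C8-C3 has to form, and as drawn it is the one new bond; no bond breaks. C5-C8, the double bond of the allyl group, turns into a single bond. Now look at what sits around the reacting atoms. C3 is the aryl radical centre, a ring carbon with no hydrogen on it. One neighbour of C3 bears the allyloxy oxygen, and the other neighbour bears the quaternary carbon of the ring system. C8 is the inner alkene carbon, and C5 is the terminal methylene, which carries the unpaired electron in the product. In the product, the oxygen, its methylene carbon and C8 all belong to the new ring. In kind, the step is a five-membered ring closure by an aryl radical onto an allyl group.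

Two questions are open. How close are C8 and C3 in the transition state? And what has become of C5-C8 there? The reactant has C5-C8 of length 1.32 Å at the path's start. The transition state shows C8-C3 at 2.28 Å in the transition structure beside C5-C8 measuring 1.35 Å in the transition state. The product has a C8-C3 distance of 1.55 Å at the path's product end and C5-C8 measuring 1.48 Å at the product end of the path.

How high is the saddle point, and where does the step finish? Now a word on the energies: values are gas-phase electronic energy, counted from the starting minimum. Behind structures and energies stands OrbMol v2 (a neural network potential). The climb comes out as a barrier of 3.2 kcal/mol. The step comes with a reaction energy that comes to -27.1 kcal/mol between the minima at either end. The barrier comes from a single initial conformer. The potential imitates ωB97M-V in def2-TZVPD.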